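Start with the bonds, and read them off this drawing: `O=[S:2]1CCC1.C1CCC([C:1](=[O:6])[O:8][OH:9])C1>>O=[S:2]1(=[O:9])CCC1.C1CCC([C:1]([OH:6])=[O:8])C1`. Two bonds form, S2-O9 and H9-O6, and two break, O9-H9 and O9-O8. Trace the atoms with me. In the peracid, O9 is bonded to O8 and carries H9; in the products, O9 is bonded to S2, and the former H9 is bonded to O6. What happens at C1? C1-O6 drops to a single bond, and O8-C1 rises to a double bond.

As drawn, from left to right, this step is an oxidation of a sulfoxide to a sulfone by a peracid. The barrier is computed for the neutral sulfoxide and the neutral peracid in the gas phase, so it gives no rate, and this step alone does not show how a sulfoxide compares with its sulfide.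

Now you have one saddle point to talk about. Which number do you call its barrier? How much does that number change from one kind of energy to the next, and from one level to the next?

Here the level is ωB97M-V/def2-TZVP//B3LYP-D3(BJ)/def2-SVP in the gas phase, energies are told in electronic energy and a barrier is measured from the separated molecules, save where something else is named. Begin with the bare electronic energy: the calculation places the saddle point at a barrier of 18.9 kcal/mol in electronic energy above the separated molecules at ωB97M-V/def2-TZVP//B3LYP-D3(BJ)/def2-SVP in the gas phase. Take one step along the list of energies and you reach a barrier of 19.0 kcal/mol in electronic energy with zero-point energy above the separated molecules at ωB97M-V/def2-TZVP//B3LYP-D3(BJ)/def2-SVP in the gas phase. Enthalpy comes next, with a barrier of 19.0 kcal/mol in enthalpy above the separated molecules at ωB97M-V/def2-TZVP//B3LYP-D3(BJ)/def2-SVP in the gas phase. What about free energy? Here you read a barrier of 30.5 kcal/mol in free energy (harmonic, 1 atm) above the separated molecules at ωB97M-V/def2-TZVP//B3LYP-D3(BJ)/def2-SVP in the gas phase.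

The treatment of low modes after Grimme gives each vibration an entropy between that of a harmonic oscillator and that of a free rotor, closer to the rotor the softer the vibration, while zero-point energy and enthalpy stay harmonic. With that treatment you get a barrier of 31.9 kcal/mol in free energy (low modes after Grimme, 1 atm) above the separated molecules at ωB97M-V/def2-TZVP//B3LYP-D3(BJ)/def2-SVP in the gas phase.

And the standard state? The harmonic treatment now gives a barrier of 28.6 kcal/mol in free energy (harmonic, 1 M) above the separated molecules at ωB97M-V/def2-TZVP//B3LYP-D3(BJ)/def2-SVP in the gas phase. Beside it stands the Grimme treatment, with a barrier of 30.0 kcal/mol in free energy (low modes after Grimme, 1 M) above the separated molecules at ωB97M-V/def2-TZVP//B3LYP-D3(BJ)/def2-SVP in the gas phase.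

Now go back to electronic energy, keep the geometries, and vary the level alone. One set of structures, the saddle point and the minima on both sides as optimised at B3LYP-D3(BJ)/def2-SVP, gives a barrier in electronic energy above the separated molecules in the gas phase of 6.1 kcal/mol at B3LYP-D3(BJ)/def2-SVP, 21.6 kcal/mol at M06-2X/6-311+G(d,p), 17.2 kcal/mol at ωB97X-D/6-311+G(d,p) and 18.9 kcal/mol at ωB97M-V/def2-TZVP. How does each compare with the level of the geometry itself? From B3LYP-D3(BJ)/def2-SVP to M06-2X/6-311+G(d,p)//B3LYP-D3(BJ)/def2-SVP the barrier, counted from the separated molecules, rises by 15.5 kcal/mol; both barriers are in electronic energy in the gas phase. In the same way, from B3LYP-D3(BJ)/def2-SVP to ωB97X-D/6-311+G(d,p)//B3LYP-D3(BJ)/def2-SVP the barrier, counted from the separated molecules, rises by 11.1 kcal/mol; both barriers are in electronic energy in the gas phase.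

And where does the step lead? The path ends with a -76.1 kcal/mol reaction energy in electronic energy between the minima at the two ends of the path at ωB97M-V/def2-TZVP//B3LYP-D3(BJ)/def2-SVP in the gas phase. The geometry's own level gives a -60.5 kcal/mol reaction energy in electronic energy between the minima at the two ends of the path at B3LYP-D3(BJ)/def2-SVP in the gas phase.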